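Student: What can be said about this barrier before anything is computed for this molecule?

Tutor: Begin with what the drawings give away. The reactant is `C=C1[C-:5](C)[C@@H:1](O)[N+:7]1=C`. It holds a four-membered ring. In that ring C1, which bears the hydroxyl group, is bonded to C5 on one side and to N7 on the other. C5 carries a methyl group and a formal negative charge. N7 carries a formal positive charge and a double bond to a methylene group outside the ring. The fourth ring atom is a carbon with a methylene group of its own.

Now the product, `C=C(/[C:5](C)=[CH:1]\O)[N:7]=C`. The ring is gone and so are both formal charges. C1-N7 breaks, and that is the one bond that is lost. C5-C1 rises to a double bond, so the chain that remains runs from the hydroxyl-bearing C1 through C5 to the carbon that still holds N7. The reacting atoms at the transition state form a ring of four atoms.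

With that bond list in hand, we can look for relatives that have been treated before. By what do such relatives belong together, and how many of them were counted?

What makes these reactions one class: C1-N7 breaks, and C5-C1 changes its bond order; one reactant molecule; the RGD1 data set, computed anew at B3LYP-D3(BJ)/def2-SVP. Nothing else is shared by rule. The numbers of the class are counted over 33 of the reactions of this class from the RGD1 data set that we have computed anew, drawn by lot, each with a path of our own that joins its two ends.

Before I quote an energy, a word on conventions: energies are given in electronic energy at ωB97M-V/def2-TZVP//B3LYP-D3(BJ)/def2-SVP in the gas phase, unless something else is named, and a barrier is counted from the minimum at the reactant end of the path. The relatives show a median barrier of the class of 10.2 kcal/mol in electronic energy above the minimum at the reactant end of the path. Toward the bottom of the spread stands a 10th-percentile barrier of the class of 7.0 kcal/mol. Remember that the median is not this reaction's barrier. It is the anchor from which we start.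

How good is such a starting point for our molecule? Here the class card's estimate of 10.2 kcal/mol for the barrier in electronic energy above the minimum at the reactant end of the path at ωB97M-V/def2-TZVP//B3LYP-D3(BJ)/def2-SVP in the gas phase, made without this reaction, came out 1.0 kcal/mol too low. How well the same procedure does across the counted set is told by a mean absolute error of 2.7 kcal/mol for the card's own estimate of the barrier in electronic energy (the median of the other members), each member left out in turn.

Next, the molecule's own energies. For this ring opening the calculation finds a barrier of 11.2 kcal/mol in electronic energy above the minimum at the reactant end of the path at ωB97M-V/def2-TZVP//B3LYP-D3(BJ)/def2-SVP in the gas phase. From one end of the path to the other it has a reaction energy of -50.7 kcal/mol in electronic energy between the minima at the two ends of the path at ωB97M-V/def2-TZVP//B3LYP-D3(BJ)/def2-SVP in the gas phase. The relatives, for their part, show a median reaction energy of the class of -50.7 kcal/mol in electronic energy.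

One question is left. How long is the breaking bond at the saddle point? The spread among the relatives runs from a 10th-percentile C1-N7 length of 1.73 Å at the transition states of the class through a median C1-N7 length of 1.83 Å to a 90th-percentile C1-N7 length of 1.93 Å. Used in the same way as for the barrier, the class card's estimate of 1.83 Å for C1-N7 at the transition state, made without this reaction, came out 0.03 Å too short. The optimised saddle point of our molecule has C1-N7 measuring 1.86 Å at the transition state.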